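Let's begin at the reactant end of the path, where every bond of the bicyclic molecule stands as drawn. Here is the whole step: `COC(=O)[C@]1(OC(C)=O)C[C@@H:3]2[CH:5]=[N:1][C@@:4]1(C)[N:7]=[N:8]2>>COC(=O)[C@]1(OC(C)=O)C[CH:3]=[CH:5][N:1]=[C:4]1C.[N:8]#[N:7]`. As drawn, from left to right, this step is a retro-Diels-Alder loss of dinitrogen from the bicyclic adduct of an azine and an alkene.

Look at the left side with me. C3 and C4 are the bridgeheads, and three bridges of two atoms each join them. One bridge is C5 and N1, linked by a double bond. Another is N7 and N8, also linked by a double bond. The third is a methylene group on C3 and a quaternary carbon on C4, and that quaternary carbon bears the methyl ester group and the acetoxy group. Any two of the bridges close a six-membered ring. C4 carries a methyl group, C3 carries a hydrogen, and C5 carries a hydrogen too.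

Now read the right side. Two bonds break, C4-N7 and N8-C3, and both of them tie a bridgehead to the nitrogen bridge. N7 and N8 leave as dinitrogen, with a triple bond between them. What stays behind is a single six-membered ring made of C3, C5, N1, C4 and the two carbons of the third bridge. In that ring, C3-C5 rises to a double bond, C5-N1 drops to a single bond, and C4-N1 rises to a double bond. The methyl, ester and acetoxy groups stay on the carbons that carried them.

You need two conventions for the walk along the path. The level is B3LYP-D3(BJ)/def2-SVP in the gas phase and the energies are given in electronic energy, unless something else is named; a barrier is counted from the minimum at the reactant end of the path. By bond order is meant the Wiberg bond order in the IAO basis, by charge the IAO charge.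

Where does the transition state lie? The transition state lies at 25% of the stretch of the path in which the bonds change. Judged by how far the bond changes have come, the transition state is early.

Now put your eye on C4-N7 and N8-C3. 25% into the stretch of the path in which the bonds change, the electronic energy at B3LYP-D3(BJ)/def2-SVP in the gas phase stands at 6.3 kcal/mol above the minimum at the reactant end of the path; C4-N7 is 1.82 Å long (bond order 0.57), N8-C3 is 1.82 Å long (0.59).

How high is the barrier for breaking C4-N7 and N8-C3? The calculation gives a barrier in electronic energy above the minimum at the reactant end of the path at B3LYP-D3(BJ)/def2-SVP in the gas phase that comes to 6.3 kcal/mol. Beside it stands a barrier in electronic energy above the minimum at the reactant end of the path at ωB97M-V/def2-TZVP//B3LYP-D3(BJ)/def2-SVP in the gas phase that comes to 9.8 kcal/mol.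

Do N8-C3 and C4-N7 change one after the other, or as a pair? Along the path N8-C3 and C4-N7 change together. The path has a single stage.

Look once more at C4-N7 and N8-C3. 100% into the stretch of the path in which the bonds change, the electronic energy at B3LYP-D3(BJ)/def2-SVP in the gas phase stands at 22.9 kcal/mol below the minimum at the reactant end of the path; C4-N7 is 2.45 Å long (bond order 0.05), N8-C3 is 2.58 Å long (0.05).

At 100% of that stretch the path is not yet at its end: the energy there lies 11.3 kcal/mol above the minimum at the product end of the path. Between the two ends of the step stands a -34.2 kcal/mol reaction energy in electronic energy between the minima at the two ends of the path at B3LYP-D3(BJ)/def2-SVP in the gas phase.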